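Four atoms take new bonds in this step, and the groups they carry can be read straight off the drawing. One partner, `[CH:8]#[N+:6][NH-:3]`, bears nothing but hydrogen at its ends: C8 carries one hydrogen, N3 carries one hydrogen, and N6 stands between them with no hydrogen of its own. The other partner, `[CH:5]#[C:2][Si](C)(C)C`, is an alkyne with a trimethylsilyl group on C2 and one hydrogen on C5, and the silicon sits directly on the alkyne carbon. With every reacting atom labelled, the whole step is `[CH:8]#[N+:6][NH-:3].C[Si](C)(C)[C:2]#[CH:5]>>C[Si](C)(C)[c:2]1[cH:8][n:6][nH:3][cH:5]1`.

The step drawn here, read from left to right, is a 1,3-dipolar cycloaddition of a nitrile imine to an alkyne.

Now the bonds, atom by atom. In the nitrile imine as drawn, C8 is triply bonded to N6, N6 carries a formal positive charge, and N3 carries a formal negative charge. In the alkyne, C2 and C5 are joined by a triple bond. Two bonds form: C8-C2 and N3-C5. The new bond from C8 goes to the carbon that bears the silyl group, and the new bond from N3 goes to the carbon that bears hydrogen. At the saddle point the reacting atoms C8, C2, C5, N3 and N6 form a ring of five atoms.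

Nothing leaves in this step, and every atom of the two partners turns up in the product, `C[Si](C)(C)[c:2]1[cH:8][n:6][nH:3][cH:5]1`. That product has a ring of five atoms, three carbons and two nitrogens, and going round it from the silyl-bearing carbon the order is C2, C8, N6, N3, C5, and back to C2. The two nitrogens are neighbours. N3 keeps its hydrogen, so the ring has an N-H group, and N6 still has no hydrogen. C8 and C5 keep their hydrogens as well, and they flank C2. The trimethylsilyl group stays on C2, between those two ring carbons. C8-N6 and C2-C5, both triple bonds in the partners, are drawn as ring bonds in the product. The formal charges of the nitrile imine are gone from the drawing, and the product is drawn neutral.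

At B3LYP-D3(BJ)/def2-SVP in the gas phase: electronic energies, counted from the complex of the two partners; a bond's progress is the share made of its change in Wiberg bond order between the path's two ends.

11.9 kcal/mol up to the saddle point, -97.5 kcal/mol from end to end of the path.

At the saddle point C8-C2 measures 2.39 Å (bond order 0.23) and N3-C5 measures 2.33 Å (bond order 0.23).

The 149 steps of its class, computed alike, have a median of 15% for how far the two forming bonds have come at the saddle point, and eight of ten lie between 13% and 17%; here it is 17% on the mean: this step lies at the upper edge of that span, within a point of its end.

Halved at the median of their reaction energies, -107.9 kcal/mol, these steps show a median of 14% at the saddle points of the more downhill half and of 16% in the other half: 2 points apart, the more downhill half the less far along, but step by step the tie is weak (a correlation of +0.44 between reaction energy and progress; under +0.50): in this class the two halves do not part clearly; this step is of the less downhill half.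

Its class beside two others computed alike, in the order of their median reaction energies; each gives that median and the median of how far the bonds have come at the saddle points: this step's class, 149 steps: -107.9 kcal/mol, 15%; a 1,3-dipolar cycloaddition of a sulfine (a thiocarbonyl oxide) to an alkene, 299 steps: -30.6 kcal/mol, 37%; a loss of dinitrogen from a 2,5-disubstituted tetrazole to a nitrile imine, 74 steps: +20.4 kcal/mol, 68%.

In this step's class the bonds have come within 2 points of the class's median in eight of ten or more of the steps: so much to allow for on a next step of the class. At the more reliable ωB97M-V/def2-TZVP the median reaction energy for the 1,3-dipolar cycloaddition of a sulfine to an alkene would be about -27 kcal/mol in place of -30.6 kcal/mol.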